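How high is the barrier for `C=[C:1](C[CH2:2]N)[NH2:4]>>C=[C:1]1C[CH:2]1N.[NH3:4]`, and what does its transition state look like?

On seeing these structures, the forecaster thought that one concerted elimination would do all the work. You can check what has to change by reading the drawing with me. C1 carries N4 as an amino group, and it also carries a methylene end through a double bond. One methylene carbon links C1 to C2. C2 carries H2 and a second amino group. C2-C1 forms, so C1, C2 and the linking carbon close a three-membered ring. C1-N4 breaks and C2-H2 breaks, while N4-H2 forms, so N4 leaves with H2 as ammonia. The double bond to the methylene end stays in place. Two bonds form and two break, and the reacting atoms form a ring of four atoms at the transition state.

Now let us go back to the forecaster's argument. The forecaster pictured a poorly aligned array in which H2 would have to bridge C2 and N4 as C2 swung toward C1. The forecaster thought that nothing on the reacting atoms would activate the step. It reasoned that conjugation of N4 with the double bond would stabilise the starting material and that this would be given up as C1-N4 lengthened. It expected the amino group on C2 to ease the loss of H2 by a slight amount. The forecaster argued that ammonia would be a poor leaving group with nothing to help it beyond the one transferred hydrogen. The forecaster concluded that the poorly aligned array, the hydrogen transfer from carbon to nitrogen and the ring closure would all add to the barrier. The forecaster reasoned that a ring closure uphill in electronic energy should give a transition state resembling the products. That transition state would be late, with C1-N4 on its way to breaking and C2-H2 considerably stretched. The forecaster also guessed a length for each of these two bonds.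

Now we can turn to the calculation, and one convention comes before any energy: barriers are counted from the minimum at the reactant end of the path; unless something else is named they are given in electronic energy, in the gas phase, at B3LYP-D3(BJ)/def2-SVP. The overall step comes with a reaction energy of 39.6 kcal/mol in electronic energy between the minima at the two ends of the path at B3LYP-D3(BJ)/def2-SVP in the gas phase. The calculation then gives the step a barrier in electronic energy above the minimum at the reactant end of the path at B3LYP-D3(BJ)/def2-SVP in the gas phase that comes to 95.7 kcal/mol. The blind forecast of 75.0 kcal/mol for the barrier in electronic energy above the minimum at the reactant end of the path at B3LYP-D3(BJ)/def2-SVP in the gas phase was 20.7 kcal/mol too low.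

Let us look at the geometry, bond by bond. For the carbon-hydrogen bond the calculation has C2-H2 measuring 1.10 Å at the reactant end of the path, then C2-H2 measuring 2.37 Å at the transition state. The forecast of 1.35 Å for C2-H2 was 1.02 Å too short. On the carbon-nitrogen side the optimised structures have C1-N4 measuring 1.39 Å at the reactant end of the path, then C1-N4 measuring 1.50 Å at the transition state. The forecast of 2.00 Å for C1-N4 was 0.50 Å too long. The bonds that form complete the geometry, with C2-C1 measuring 2.00 Å and N4-H2 measuring 1.04 Å. The path then ends with C2-C1 measuring 1.46 Å at the product end of the path and N4-H2 measuring 1.02 Å.

That leaves the look of the transition state, and here you need one more convention: bond orders are Wiberg bond orders in the IAO basis and charges are IAO charges. The calculation places a charge of 0.13 e on H2 at the reactant end of the path, then a charge of 0.29 e on H2 at the transition state. The carbon that gives up this hydrogen carries a charge of -0.12 e on C2 at the reactant end of the path, then a charge of -0.26 e on C2 at the transition state. Now take the four bonds in turn. C2-H2 has made 97% of its change in bond order, and N4-H2 has made 87% of its change in bond order. C2-C1 has made 42% of its change in bond order, and C1-N4 has made 24% of its change in bond order. Along the path C2-H2 and N4-H2 change together. Along the path C2-H2 changes before C1-N4. The four forming and breaking bonds have made 62% of their change in bond order on average at the transition state. The blind forecast that the transition state would be late holds: this is a late transition state.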